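`Fc1c(F)c(F)c(/[CH:8]=[CH:5]\[CH2:6][O:3][C:4]#[N:9])c(F)c1F>>Fc1c(F)c(F)c([C@H:8]([N:9]=[C:4]=[O:3])[CH:5]=[CH2:6])c(F)c1F`

`C1CCC(/[CH:8]=[CH:5]\[CH2:6][O:3][C:4]#[N:9])C1>>C1CCC([C@@H:8]([N:9]=[C:4]=[O:3])[CH:5]=[CH2:6])C1`

The pair shown is made of two reactions of a single class: each time, from left to right as drawn, a [3,3]-sigmatropic rearrangement of an allylic cyanate or thiocyanate to an isocyanate or isothiocyanate.

Both reactions have the same chain of labelled atoms: C8, C5, C6, O3, C4, N9. The notes on the bonds therefore cover the pentafluorophenyl member and the cyclopentyl member at once.

Left-hand side, each member: an allylic cyanate. C8 and C5 share a double bond, C5 is bonded to the methylene carbon C6, C6 is bonded to O3, and O3 is bonded to C4, the carbon of a cyano group that ends in N9.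

Right-hand side, each member: an isocyanate on C8, with a terminal vinyl group made of C5 and C6. C8 is drawn as a stereocentre here.

Bond changes: N9-C8 is the new bond, and O3-C6 breaks. C4-O3 rises to a double bond. C6-C5 rises to a double bond. C5-C8 drops to a single bond. N9-C4 is triple on the left-hand side and double on the right-hand side.

The changed group is the substituent on C8. In the pentafluorophenyl member it is a benzene ring with five fluorine atoms, attached through its remaining ring carbon. In the cyclopentyl member it is a saturated ring of five carbons, attached through one of them. On both sides of each reaction the group sits directly on C8, an atom whose bonds change: on the left-hand side at the end of the double bond, on the right-hand side beside the new bond to N9.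

Lower means further towards the negative; at 1.0 kcal/mol or less apart, two reaction energies are too close to call; the same structures, those optimised at B3LYP-D3(BJ)/def2-SVP, are used at both levels; either member's reaction energy is a difference between the reactant and the product, each at its lowest located minimum: right-hand side less left-hand side; neither the kind of energy nor the medium changes: each number is an electronic reaction energy in the gas phase.

At B3LYP-D3(BJ)/def2-SVP the reaction energy of the pentafluorophenyl member is -27.3 kcal/mol and that of the cyclopentyl member -30.2 kcal/mol; the two differ by 2.9 kcal/mol, with the cyclopentyl member the lower.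

The reaction energies at B3LYP-D3(BJ)/def2-TZVP are -26.1 kcal/mol (the pentafluorophenyl member) and -27.9 kcal/mol (the cyclopentyl member); the cyclopentyl member's reaction energy is the lower of the two, by 1.8 kcal/mol.

On paper, the cyclopentyl member's reaction forwards and the pentafluorophenyl member's backwards add up to an exchange, whose energy is the cyclopentyl member's reaction energy less the pentafluorophenyl member's.

The pentafluorophenyl member's reaction energy shifts by +1.2 kcal/mol between B3LYP-D3(BJ)/def2-SVP and B3LYP-D3(BJ)/def2-TZVP; the cyclopentyl member's shifts by +2.3 kcal/mol; the difference reads -2.9 kcal/mol at B3LYP-D3(BJ)/def2-SVP and -1.8 kcal/mol at B3LYP-D3(BJ)/def2-TZVP and so changes by 1.1 kcal/mol.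

Within the class (212 counted pairs from 155 reactions), 0.4 kcal/mol is the median size of a difference's change, 2.3 kcal/mol that of a reaction energy's shift; in eight pairs out of ten the change is 0.8 kcal/mol or less; 153 pairs can be ranked at B3LYP-D3(BJ)/def2-SVP, and at B3LYP-D3(BJ)/def2-TZVP the ranking is unchanged in 146, reversed in none and lost, as too close, in 7; this pair is one of the pairs counted for the class.

On a further pair from this class, the difference at B3LYP-D3(BJ)/def2-TZVP can be put equal to the one at B3LYP-D3(BJ)/def2-SVP, a rule that is off by 0.8 kcal/mol or less eight times out of ten; the ranking is kept in 146 of 153 ranked pairs; one reaction energy alone shifts by 2.3 kcal/mol in the median, at least double the 0.4 kcal/mol of a difference; agreement between the two settings is counted; the accuracy of either level is a separate matter.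

In this pair the difference changes by 1.1 kcal/mol, outside the rule's 0.8 kcal/mol; the ranking is the same both times: the cyclopentyl member lies lower at B3LYP-D3(BJ)/def2-SVP and at B3LYP-D3(BJ)/def2-TZVP.

How often such an estimate holds was counted on some computed cases of the class; for further cases it may hold less often.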